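Two bonds have to break in `C[N:10]1[C:7](=[O:1])[C:8](=[O:3])[CH:4]=[C:9]1F>>C/[N:10]=[C:9](\F)[CH:4]=[C:8]=[O:3].[C-:7]#[O+:1]`, N10-C7 and C7-C8. The step drawn here, read from left to right, is a loss of carbon monoxide from a pyrrole-2,3-dione to an imidoylketene. The reactant is a five-membered ring of one nitrogen and four carbons. Going round it, N10 carries a methyl group and is joined to C7 and C9; C7 and C8 are neighbouring carbonyl carbons, bearing O1 and O3; C4 carries a hydrogen; C9 carries a fluorine. C4 and C9 share a carbon-carbon double bond. On the product side stand two molecules. One is carbon monoxide, made of C7 and O1, drawn with a triple bond, a formal negative charge on C7 and a formal positive charge on O1. The other is the open-chain imidoylketene: the methyl group on N10, then C9 with its fluorine, C4 with its hydrogen, and C8 and O3 at the end. No new pair of atoms is joined. N10-C9 rises to a double bond, C4-C9 drops to a single bond, and C8-C4 rises to a double bond. One set of geometries, optimised at B3LYP-D3(BJ)/def2-SVP, serves both levels; each reaction energy is taken between the separate, relaxed molecules of the two sides; the comparison is of electronic energies in the gas phase. The reaction energy of this step is 31.0 kcal/mol at B3LYP-D3(BJ)/def2-SVP, 21.2 kcal/mol at ωB97M-V/def2-TZVP; that is a shift of -9.8 kcal/mol. Over 226 counted steps of this class, the shift has a median of -10.5 kcal/mol, eight of ten from -11.2 kcal/mol to -9.6 kcal/mol; this step is among those counted and lies inside that span. On a further step of the class, the reaction energy at ωB97M-V/def2-TZVP is estimated as the one at B3LYP-D3(BJ)/def2-SVP less 10.5 kcal/mol, with a margin of 0.9 kcal/mol, that span's farthest reach from its median; such a margin covers the move from one level to the other and says nothing of the error left at the second. On this step: 31.0 kcal/mol less 10.5 kcal/mol gives 20.5 kcal/mol, where ωB97M-V/def2-TZVP gives 21.2 kcal/mol; the difference, 0.7 kcal/mol, is inside the margin.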